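In the reaction `C/[N:9]=[C:1](\c1ccc(-c2ccc(Cl)cc2)cc1)[N:6]=[N+:4]=[N-:3]>>C[n:9]1[c:1](-c2ccc(-c3ccc(Cl)cc3)cc2)[n:6][n:4][n:3]1`, the carbon C1 carries three groups as drawn. One is the imine nitrogen N9, joined to C1 by a double bond and bearing a methyl group. The second is the azide group, attached through N6 and running on to N4 and N3. The third is the aryl group, a benzene ring bonded to C1 and carrying a second benzene ring at its para position, with a chlorine atom para on that outer ring. Across the N9-C1 double bond the drawing places the methyl group trans to the azide group and on the side of the aryl group. The formal charges of the reactant lie within the azide group: N4 is positive and N3 is negative.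

Counting along the chain from N9 through C1, N6 and N4 to N3 gives five atoms. A bond between the two ends of that chain closes a ring. N9 and N3 share no bond in the reactant `C/[N:9]=[C:1](/[N:6]=[N+:4]=[N-:3])c1ccc(-c2ccc(Cl)cc2)cc1`, and in the product `C[n:9]1[n:3][n:4][n:6][c:1]1-c1ccc(-c2ccc(Cl)cc2)cc1` they are joined. That product is a tetrazole: its five-membered ring holds one carbon and four nitrogens, and it bears no formal charge. The new bond is N9-N3, and no bond is drawn as breaking, so the chain stays intact and the step is an isomerisation. C1-N6 gains double-bond character. N9-C1, N6-N4 and N4-N3, all double bonds in the reactant as drawn, become bonds of the ring. The methyl group stays on N9 and the aryl group stays on C1.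

How high is the barrier to this ring closure?

Energies are electronic, at B3LYP-D3(BJ)/def2-SVP; the barrier is counted from the minimum at the reactant end of the path; each number in a solvent rests on single points at the gas-phase geometries and is set against the gas phase; 0.5 kcal/mol or less counts as about the same. For this ring closure the calculation gives a barrier of 13.0 kcal/mol in the gas phase. In acetonitrile the conductor-like model lowers the barrier by 0.6 kcal/mol and SMD lowers it by 1.3 kcal/mol. In toluene the conductor-like model lowers the barrier by 0.3 kcal/mol and SMD lowers it by 0.9 kcal/mol: the first counts as about the same as in the gas phase. Between the two solvents in the conductor-like model the barrier differs by 0.3 kcal/mol, which counts as about the same. The charges are IAO charges. The labelled atoms are the imine nitrogen N9, the carbon C1 and the azide nitrogens N6, N4 and N3, and the bonds that change at them are the new N9-N3 bond along with C1-N6, N9-C1, N6-N4 and N4-N3. At the transition state the labelled atoms bear 0.24 e less charge, signs aside, than at the reactant end of the path. In every 100 steps computed alike whose labelled atoms bear over 0.10 e less charge, signs aside, at the transition state, acetonitrile in the conductor-like model lowers the barrier in 31, raises it in 33 and leaves it about the same in 36: this step belongs to the 31 with the lower barrier; in SMD acetonitrile lowers this step's barrier.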